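Reading the groups off the drawing, with labels on the reacting atoms: `C[C:3](=O)[O:1]/[CH:6]=[N:8]/c1cccc(C#N)c1>>C[C:3](=O)[N:8](c1cccc(C#N)c1)[CH:6]=[O:1]`. As drawn, from left to right, this step is a Mumm rearrangement.

On the left, C3 is an acetyl carbon: it carries a methyl group and a carbonyl oxygen, and its third partner is O1. O1 links C3 to C6, a carbon with one hydrogen. C6 is double-bonded to N8, and N8 carries a phenyl ring with a cyano group in the meta position. The left-hand molecule is an open chain running C3, O1, C6, N8, with the acetyl group on oxygen and the aryl group on nitrogen. The right-hand molecule is an isomer of it, and neither side has a formal charge. There, N8 has three carbon partners: the acetyl carbon C3, the formyl carbon C6, and the ring carbon of the cyanophenyl group. C6 carries its hydrogen and O1. One bond forms and one breaks as drawn. N8-C3 is the new bond, between the nitrogen and the acetyl carbon. O1-C3 breaks, and C3 passes from O1 to N8. Between those two atoms, C6-O1 rises to a double bond and C6-N8 drops to a single bond.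

Only the level of the energy changes: the geometries are those of B3LYP-D3(BJ)/def2-SVP; the energies are electronic, in the gas phase; a reaction energy is the difference between the reactant and the product, each at its lowest located minimum. The reaction energy of this step is -13.0 kcal/mol at B3LYP/def2-SVP, -16.3 kcal/mol at B3LYP-D3(BJ)/def2-SVP: a shift of -3.3 kcal/mol. Among the 147 steps counted for this class, shifts run from -3.3 kcal/mol to -1.1 kcal/mol in eight cases of ten, with a median of -2.5 kcal/mol; this step is among those counted and lies at the lower end of that span. For a further step of this class, the reaction energy at B3LYP-D3(BJ)/def2-SVP is estimated as the one at B3LYP/def2-SVP less 2.5 kcal/mol; the margin is 1.4 kcal/mol, as far as that span reaches from the median; that margin is on the change of level alone. This step by the rule: -13.0 kcal/mol less 2.5 kcal/mol comes to -15.5 kcal/mol; at B3LYP-D3(BJ)/def2-SVP the calculation gives -16.3 kcal/mol, a gap of 0.8 kcal/mol, inside the margin.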